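How high is the barrier for this step? I begin with the drawing, and I read it atom by atom.

`[Pd:6]([Br:2])([CH2:3][CH2:1]c1cnc(s1)CN(c1c(Cl)cc2sncc2c1)C)<-[C:5]1N(C=CN1c1c(cccc1C(C)C)C(C)C)c1c(cccc1C(C)C)C(C)C>>[PdH:6]<-1(<-[C:5]2N(C=CN2c2c(cccc2C(C)C)C(C)C)c2c(cccc2C(C)C)C(C)C)(<-[CH2:3]=[CH:1]1c1sc(CN(C)c2cc3c(snc3)cc2Cl)nc1)[Br:2]`

The step is the loss of a beta hydrogen from a palladium alkyl to the metal. I read the metal first. In the starting complex Pd6 bears a bis(diisopropylphenyl) imidazolylidene carbene and bromide. The carbene atom is C5, the ring carbon between the two nitrogens of a five-membered ring. Pd6 also holds a carbon chain through C3. Next to C3 sits C1, which bears H1 and a five-membered ring with sulfur and nitrogen in it. That ring leads through a methylene group to a nitrogen with a methyl group, and on to a fused aromatic system with a chlorine on its benzene ring. All of that tail stays away from Pd6 in the drawing.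

Arrows in the drawing mark atoms through which ligands lend electrons to the metal, and neighbouring carbons with arrows are held side-on as one unit. On the end side I see a double bond between C3 and C1, and both carbons sit on Pd6. By the drawing, Pd6-H1 forms, and C1-H1 breaks; C1 joins Pd6 as part of the bound alkene.

Two things stay open. What holds H1 before it moves? At the start H1 and C1 are held by Pd6 in an agostic contact, which the drawing does not show. How do the groups sit around Pd6? At the start C3 stands across Pd6 from C5, at the end the former H1 from Br2; forms with the ligands rearranged were left out.

Now I want the shape at each point. Both geometries and energies were taken from the neural network potential OrbMol v2. I start with the moving hydrogen. In the reactant form C1-H1 is 1.21 Å, at the transition state 1.62 Å. Pd6-H1 is 1.56 Å at the saddle point and 1.53 Å in the product form. Now the carbon frame. Pd6-C1 is 2.28 Å in the reactant form and 2.23 Å in the transition state. Pd6-C3 moves from 2.01 Å through 2.11 Å at the transition state to 2.26 Å. C3-C1 is 1.48 Å in the reactant form, 1.41 Å at the transition state and 1.36 Å in the product form. The other ligands come last. Pd6-C5 is 2.10 Å in the reactant form, 2.05 Å at the transition state and 1.99 Å in the product form. In the reactant form Pd6-Br2 is 2.44 Å, at the transition state 2.50 Å, in the product form 2.55 Å.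

What stands behind the energies? OrbMol v2 aims to copy ωB97M-V/def2-TZVPD; a small network taught at that level on similar steps corrected the electronic energies. I set the scale before I read anything off it. Counting starts at the starting form, in gas-phase electronic energy. The path from start to end crosses a 1.1 kcal/mol barrier. The barrier is that of a single initial conformer. The end lies 4.1 kcal/mol below the start.

What limits this reading? One barrier of the step, forward or back, lies near the method's error. Electronic energies contain no zero-point energy, and a hydrogen moves in this step. This is one step of the cycle, from a complex treated as formed.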